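`c1coc(C/[C:8](=[O+:4]/[O-:1])[CH2:3]c2ccco2)c1`

Let me start with what is drawn. Two furan rings sit in this molecule, each on a methylene group, and both methylene groups hang on C8. C8 is double-bonded to O4, which carries the formal positive charge. O4 is bonded to O1, which carries the formal negative charge. C3 is one of the two methylene carbons, and H3 is one of its hydrogens.

Here is the step as drawn: `c1coc(C/[C:8](=[O+:4]/[O-:1])[CH2:3]c2ccco2)c1>>c1coc(C/[C:8]([O:4][OH:1])=[CH:3]/c2ccco2)c1`.

The step drawn here, read from left to right, is a 1,4-shift of a hydrogen from the syn alkyl group of a carbonyl oxide to its end oxygen.

I read the two sides against each other. H3 moves from C3 to O1, so H3-C3 breaks and H3-O1 forms. C3-C8 rises to a double bond. C8-O4 drops to a single bond. The product carries a hydroperoxy group on C8, and the second methylene group stays as it was.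

Now the open questions. How high is the saddle point on the way between these two structures? How far does that number differ from level to level? And what happens to the reaction energy?

I fix the geometries before anything else. The saddle point and the minima on both sides are optimised at B3LYP-D3(BJ)/def2-SVP in the gas phase. Every other level I take up is a single point on those geometries.

I need an energy now. What follows is electronic energy at B3LYP-D3(BJ)/def2-SVP in the gas phase wherever nothing else is named, with each barrier counted from the reactant at its lowest located minimum. The calculation puts in front of this step a 20.0 kcal/mol barrier in electronic energy above the reactant at its lowest located minimum at B3LYP-D3(BJ)/def2-SVP in the gas phase. Across the whole step I have a reaction energy in electronic energy between the separate, relaxed molecules of the two sides at B3LYP-D3(BJ)/def2-SVP in the gas phase that comes to -21.6 kcal/mol.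

I keep the basis set and take the dispersion term away. What does B3LYP/def2-SVP give? The step now faces a 16.7 kcal/mol barrier in electronic energy above the reactant at its lowest located minimum at B3LYP/def2-SVP//B3LYP-D3(BJ)/def2-SVP in the gas phase. Beside it stands a reaction energy in electronic energy between the separate, relaxed molecules of the two sides at B3LYP/def2-SVP//B3LYP-D3(BJ)/def2-SVP in the gas phase that comes to -25.4 kcal/mol. I note what the dispersion term does to the barrier. At B3LYP-D3(BJ)/def2-SVP, in electronic energy, the D3(BJ) dispersion term raises the barrier, counted from the reactant at its lowest located minimum, by 3.3 kcal/mol.

Next I put the dispersion term back and change the basis set. What does B3LYP-D3(BJ)/6-31G(d) give? The saddle point here carries a 22.8 kcal/mol barrier in electronic energy above the reactant at its lowest located minimum at B3LYP-D3(BJ)/6-31G(d)//B3LYP-D3(BJ)/def2-SVP in the gas phase. With it comes a reaction energy in electronic energy between the separate, relaxed molecules of the two sides at B3LYP-D3(BJ)/6-31G(d)//B3LYP-D3(BJ)/def2-SVP in the gas phase that comes to -18.3 kcal/mol. I write down the shift. Going from B3LYP-D3(BJ)/def2-SVP to B3LYP-D3(BJ)/6-31G(d)//B3LYP-D3(BJ)/def2-SVP, in electronic energy in the gas phase, raises the barrier, counted from the reactant at its lowest located minimum, by 2.8 kcal/mol.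

One level remains, with a different functional and a different basis set. What does ωB97X-D/def2-TZVP give? The step meets a 22.2 kcal/mol barrier in electronic energy above the reactant at its lowest located minimum at ωB97X-D/def2-TZVP//B3LYP-D3(BJ)/def2-SVP in the gas phase. Next to it I set a reaction energy in electronic energy between the separate, relaxed molecules of the two sides at ωB97X-D/def2-TZVP//B3LYP-D3(BJ)/def2-SVP in the gas phase that comes to -18.3 kcal/mol. I close with the shift for this level. Going from B3LYP-D3(BJ)/def2-SVP to ωB97X-D/def2-TZVP//B3LYP-D3(BJ)/def2-SVP, in electronic energy in the gas phase, raises the barrier, counted from the reactant at its lowest located minimum, by 2.2 kcal/mol.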